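Start with what the forecaster could see, and what it could not. It had the two drawn structures, the list of bonds that change, and the question. It had no number from any calculation.

Look at the reactant yourself: `[H]/N=C1/[CH-:6][C@H:8](N)[N+:9]1=C`. You see a ring of four atoms. One ring carbon carries the exocyclic imine. Next to it stands C6, drawn with a negative charge. Then comes C8, which bears an amino group. N9 closes the ring, drawn with a positive charge and carrying an exocyclic methylene. The product is the open chain `[H]/N=C(/[CH:6]=[CH:8]/N)[N:9]=C`, drawn with no formal charges. What must happen? C8-N9 breaks, and C6-C8 rises to a double bond.

How did the forecaster get from there to its guesses? The forecaster reasoned that the lone pair on C6 would push toward C8 while the electrons of the breaking bond would stay on N9. It reasoned that the two formal charges would cancel and that opening the small ring would release energy as well. The forecaster concluded that the driving force should be large and that the barrier should therefore be small. It thought the cost would be that of stretching C8-N9 until the lone pair on C6 could begin to realign. The forecaster inferred that the transition state should come early, with the ring expected to be still recognisable and the breaking bond stretched only somewhat beyond its starting length.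

Now the calculation, geometry before energy. The ring bond starts with a C8-N9 distance of 1.55 Å at the reactant end of the path, and the saddle point shows a C8-N9 distance of 1.78 Å at the transition state. How far has the bonding changed there? A word on definitions: bond orders are Wiberg bond orders in the IAO basis and charges are IAO charges, at B3LYP-D3(BJ)/def2-SVP. The calculation gives a bond order of 0.57 for C8-N9 at the transition state and a bond order of 1.09 for C6-C8. On the scale of the whole step, C8-N9 has made 30% of its change in bond order. And the charge on the nitrogen? The calculation gives a charge of -0.03 e on N9 at the reactant end of the path and then a charge of -0.10 e on N9 at the transition state. As for the course of the opening, the path has a single stage.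

You now need energies, and a convention comes with them: what follows is electronic energy at ωB97M-V/def2-TZVP on geometries from B3LYP-D3(BJ)/def2-SVP in the gas phase wherever nothing else is named, with each barrier counted from the minimum at the reactant end of the path. How high is the climb? The calculation gives a barrier of 2.7 kcal/mol in electronic energy above the minimum at the reactant end of the path at ωB97M-V/def2-TZVP//B3LYP-D3(BJ)/def2-SVP in the gas phase. For the whole step it gives a reaction energy of -46.7 kcal/mol in electronic energy between the minima at the two ends of the path at ωB97M-V/def2-TZVP//B3LYP-D3(BJ)/def2-SVP in the gas phase.

Take the guesses one at a time. On the length of the breaking bond, the blind forecast of 1.85 Å for C8-N9 at the transition state came out 0.07 Å too long, which counts as a hit. On where the saddle point lies along the path, the blind forecast that the transition state would be early holds: this is an early transition state. On the energy, the blind forecast of 6.0 kcal/mol for the barrier in electronic energy above the minimum at the reactant end of the path at ωB97M-V/def2-TZVP//B3LYP-D3(BJ)/def2-SVP in the gas phase came out 3.3 kcal/mol too high.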